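Question: what barrier does the step `O(CC)[C@@H]1[C@]2(C(=O)[C@]([OH:5])(C)[C@H](/C(=C(/CC/C=C/C)O)C2=O)C1)C.c1c[n+:9]([C:2](C)=O)ccc1N(C)C.C(=O)([O-:3])C(C)C>>[C@]12(C([C@](C)([C@@H](C[C@@H]1OCC)/C(=C(\O)CC/C=C/C)C2=O)[O:5][C:2](=O)C)=O)C.CC(C([OH:3])=O)C.c1c[n:9]ccc1N(C)C` have, and how long are the new bonds at its transition state?

Answer: the forecaster thought that the hydroxyl oxygen O5 would attack the acetyl carbon C2, while the isobutyrate oxygen O3 would act as a general base and take H5. It reasoned that the carboxylate would be a very strong base in the gas phase. The forecaster expected H5 to sit nearer O3 than O5 in the transition structure, with H5-O3 only modestly longer than a normal acid hydroxyl bond. It pictured O5 as alkoxide-like and expected O5-C2 to be substantially formed, though longer than in a tetrahedral adduct.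

For the barrier, the forecaster reasoned that O5 would be hard to reach, being tertiary and placed on a bridged bicyclic carbon next to a ketone and a ring-fusion methine. It expected this hindered approach to raise the barrier above that of an unhindered alcohol. The forecaster judged that the neighbouring ketone would make O5 less nucleophilic but more acidic, and it expected these two effects to roughly cancel.

In kind, the step is an acyl transfer from an acyl pyridinium ion to an alcohol, with a carboxylate taking the proton.

The geometries and energies were obtained with a neural network potential named OrbMol v2. The potential mimics ωB97M-V with def2-TZVPD. A small network taught on like steps at the potential's target DFT level adjusted the electronic energies and left the geometries unchanged.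

For the energies, barriers are counted from the starting minimum, in gas-phase electronic energy; at the reactant end the molecules lie together as a single complex.

The height of the step is the first thing to settle. The acyl transfer carries an 11.5 kcal/mol barrier. Just one starting arrangement and conformer of the partners was followed.

The blind guess of 15.0 kcal/mol for the barrier proved 3.5 kcal/mol too high.

The step also comes with a -17.1 kcal/mol reaction energy, from the first minimum to the last, where the products stay together as one complex.

The bonds come next, and the drawing gives the frame. In the reactants C2 is bonded to N9 of the pyridinium ring, and O5 carries H5. In the products C2 is bonded to O5, the former H5 is bonded to O3, and N9 is a neutral ring nitrogen. So C2-N9 and O5-H5 break, while O5-C2 and H5-O3 form.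

GFN2-xTB gave the Wiberg bond orders.

In the reactant, the bonds that break appear as C2-N9 measuring 1.47 Å at the start of the path and O5-H5 measuring 1.00 Å at the start of the path. The saddle point has a C2-N9 length of 1.52 Å at the transition state and C2-N9 with a bond order of 0.83. For the bond from H5 to its hydroxyl oxygen, the saddle point shows O5-H5 at 1.30 Å at the saddle point and O5-H5 with a bond order of 0.29.

Now the new carbon-oxygen bond. The product has O5-C2 measuring 1.35 Å at the product end of the path. The transition state carries O5-C2 with a bond order of 0.31 in the transition state, next to O5-C2 measuring 1.98 Å at the saddle point.

The forecast of 1.70 Å for O5-C2 turned out 0.28 Å too short.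

The new bond to the proton remains. The product has H5-O3 of length 0.98 Å at the product end. In the optimised saddle point the computation returns H5-O3 with a bond order of 0.54 at the transition state, next to H5-O3 measuring 1.12 Å at the saddle point.

The forecast of 1.08 Å for H5-O3 proved 0.04 Å too short. Zero-point energy is not part of the electronic energies, while a hydrogen moves in this step. The drawing leaves out a hydrogen bond from the former H5 to a carbonyl oxygen (three bonds from O5), present at the end. At the end of this path the pyridine has left the carbon; a shallow tetrahedral adduct on the way is not ruled out at the reference level.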